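`O=[C:1]=[CH:2]F.C[Si](C)(C)OC[CH:8]=[O:4]`

The bonds to be made are C2-C8 and C1-O4, between the two molecules of `O=[C:1]=[CH:2]F.C[Si](C)(C)OC[CH:8]=[O:4]>>C[Si](C)(C)OC[C@H:8]1[C@H:2](F)[C:1](=O)[O:4]1`. As drawn, from left to right, this step is a [2+2] cycloaddition of a ketene with a carbonyl compound to a beta-lactone. The ketene `O=[C:1]=[CH:2]F` is fluoroketene. Its cumulated chain runs from an unlabelled oxygen atom through C1 to C2. C1 is the central ketene carbon, double-bonded to that oxygen and to C2, and it bears no hydrogen. C2 bears one fluorine and one hydrogen. The aldehyde `C[Si](C)(C)OC[CH:8]=[O:4]` is trimethylsilyloxyacetaldehyde. Its carbonyl group consists of C8 and O4. C8 bears one hydrogen and a methylene group, and that methylene group is linked through an ether oxygen to a silicon atom with three methyl groups. O4 bears nothing beyond its double bond to C8. The labels fix the pairing of the atoms: C2 of the ketene joins C8 of the aldehyde, and C1 of the ketene joins O4. Two bonds form, and no bond breaks as drawn. C2-C1 drops to a single bond. C8-O4 drops to a single bond. The carbon-oxygen double bond that C1 carries to the unlabelled oxygen stands on both sides of the drawing, as does the silyl ether chain. The product `C[Si](C)(C)OC[C@H:8]1[C@H:2](F)[C:1](=O)[O:4]1` holds a new four-membered ring of C1, C2, C8 and O4. In that ring C1 is a carbonyl carbon bonded to O4, and C2 and C8 are stereocentres, each drawn with a defined configuration. Counted from the separated molecules: electronic energies, gas phase, geometries from B3LYP-D3(BJ)/def2-SVP throughout. From B3LYP-D3(BJ)/def2-SVP to B3LYP-D3(BJ)/def2-TZVP this step's barrier goes from 5.6 kcal/mol to 8.2 kcal/mol: by +2.6 kcal/mol. The class's own record, 357 steps computed alike: a median move of +3.0 kcal/mol, eight of ten from +2.2 kcal/mol to +4.1 kcal/mol: this step lies inside that span. Add the class's median to a barrier at B3LYP-D3(BJ)/def2-SVP: in eight of ten or more of these steps the sum lay within 1.1 kcal/mol of the barrier at B3LYP-D3(BJ)/def2-TZVP; on a next step of the class allow for as much. For this step the sum is 8.6 kcal/mol and the barrier at B3LYP-D3(BJ)/def2-TZVP 8.2 kcal/mol: 0.4 kcal/mol apart, within the allowance.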